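Let us begin with what the forecaster could see. It had the drawn structures of both sides, the bonds that change, the level, the medium and the question. It had nothing from the calculation: no energy, no length, no bond order. We put the reaction on the board: `o1[cH:1][cH:5][cH:4][cH:9]1.O=C(C(F)(F)F)[CH:6]=[CH2:7]>>O=C(C(F)(F)F)[C@@H:6]1[C@H:9]2O[C@H:1]([CH:5]=[CH:4]2)[CH2:7]1`.

As drawn, from left to right, this step is a Diels-Alder reaction.

Partner A is `[cH:4]1[cH:5][cH:1]o[cH:9]1`, which bears C1, C4, C5 and C9, and partner B is `[CH2:7]=[CH:6]C(=O)C(F)(F)F`, which bears C6 and C7.

Let us read the drawing slowly. Partner A is a five-membered ring with one oxygen. Partner B carries a vinyl group on a carbonyl, and that carbonyl bears a trifluoromethyl group. Two bonds form, C1-C7 and C9-C6. C7 is the methylene end of the vinyl group, and C6 is the carbon joined to the carbonyl. C1 and C9 are the two ring carbons joined to the oxygen, so the oxygen ends up as a bridge in the product. C5-C4 rises to a double bond. C1-C5 and C4-C9 each drop to a single bond, and C7-C6 drops to a single bond as well.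

What would somebody make of this from the structures alone? The forecaster judged partner A to be a reluctant diene. It reasoned that the ring would have to give up some stabilization on the way to the saddle point. It thought the carbonyl with its trifluoromethyl group would pull density off the vinyl group of partner B. The forecaster inferred that C7 would be the electron-poor site and that C1-C7 would be the tight contact. It expected C6 to stay back, with C9-C6 much the longer of the two. The forecaster weighed the reluctant ring against the pull of the carbonyl and guessed a height for the barrier. It expected the two bonds to be partly formed at the saddle point and the energy release to be limited; it concluded that the transition state would be central.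

Now we take up the calculation, one question at a time, starting with the saddle point itself. The calculation locates it with a single imaginary frequency of 346i cm-1. It is endo and s-cis, and the reacting atoms form a ring of six atoms.

Let us put the two contacts on the board. At this saddle point the optimised structure has C1-C7 measuring 1.85 Å at the transition state. The forecast of 2.06 Å for C1-C7 came out 0.21 Å too long.

We move across the ring to the other contact, where the structure shows C9-C6 measuring 2.76 Å. The forecast of 2.72 Å for C9-C6 came out 0.04 Å too short, which counts as a hit.

The path ends with C1-C7 measuring 1.56 Å at the product end of the path and C9-C6 measuring 1.60 Å.

Lengths give us one view and bond orders a second, and by bond order is meant the Wiberg bond order in the IAO basis, by charge the IAO charge, at B3LYP-D3(BJ)/def2-SVP. The two forming bonds show C1-C7 with a bond order of 0.59 at the transition state and C9-C6 with a bond order of 0.15. The ring of partner A shows C5-C4 with a bond order of 1.48, C1-C5 with a bond order of 1.24 and C4-C9 with a bond order of 1.41. Partner B has C7-C6 with a bond order of 1.32.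

Now we ask how far along the path this point stands. C1-C7 has covered 61% of the way to its product bond order. C9-C6 has covered 16% of the way to its product bond order. The two forming bonds have made 38% of their change in bond order on average. The blind forecast that the transition state would be central does not hold: the saddle point is early.

The motion over the saddle point belongs on the board too: C1-C7 makes up 93% of the stretching of the two forming bonds in the imaginary mode, and C9-C6 makes up 7% of the stretching of the two forming bonds in the imaginary mode.

Let us look at the electrons of the two partners. Their frontier orbitals come in two pairings, and the gap from the HOMO of partner B to the LUMO of partner A at B3LYP-D3(BJ)/def2-SVP, 8.1 eV, is larger than the gap from the HOMO of partner A to the LUMO of partner B at B3LYP-D3(BJ)/def2-SVP, 3.7 eV. Charge crosses between the partners as well: partner A has given up 0.29 e of charge at the transition state, and partner B has taken up 0.29 e of charge at the transition state.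

Now we come to energy. Here the level is ωB97M-V/def2-TZVP//B3LYP-D3(BJ)/def2-SVP in the gas phase, energies are told in electronic energy and a barrier is measured from the separated molecules, save where something else is named. Over the step as a whole, the calculation gives a reaction energy of -14.1 kcal/mol in electronic energy between the separate, relaxed molecules of the two sides at ωB97M-V/def2-TZVP//B3LYP-D3(BJ)/def2-SVP in the gas phase.

Now the distortion of each partner and their interaction. The 14.8 kcal/mol of electronic energy to distort partner A, the 15.2 kcal/mol of electronic energy to distort partner B and the electronic interaction energy of -23.1 kcal/mol between them add up to the barrier of 6.9 kcal/mol in electronic energy above the separated molecules at B3LYP-D3(BJ)/def2-SVP in the gas phase.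

The surroundings can be changed as well. At B3LYP-D3(BJ)/def2-SVP, in electronic energy, the SMD (solvation model based on density) continuum model of acetonitrile in place of the gas phase lowers the barrier, counted from the separated molecules, by 2.2 kcal/mol. At B3LYP-D3(BJ)/def2-SVP, in electronic energy, the SMD (solvation model based on density) continuum model of toluene in place of the gas phase lowers the barrier, counted from the separated molecules, by 1.1 kcal/mol.

Last comes the height of the barrier. Level after level on the same structures (the saddle point and the minima on both sides, from B3LYP-D3(BJ)/def2-SVP), the barrier in electronic energy above the separated molecules in the gas phase reads 6.9 kcal/mol at B3LYP-D3(BJ)/def2-SVP, 9.8 kcal/mol at M06-2X/6-311+G(d,p), 11.8 kcal/mol at M06-2X/def2-TZVP, 6.6 kcal/mol at PBE0-D3(BJ)/def2-TZVP and 12.6 kcal/mol at ωB97M-V/def2-TZVP. The blind forecast of 13.5 kcal/mol for the barrier in electronic energy above the separated molecules at ωB97M-V/def2-TZVP//B3LYP-D3(BJ)/def2-SVP in the gas phase came out 0.9 kcal/mol too high, which counts as a hit.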